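Student: Given `CC(C)(c1ccc(F)cc1)[S@H+:6][SiH2-:1]>>CC(C)(c1ccc(F)cc1)[S:6][SiH3:1]`, how do I think this step through from the structures?

Tutor: Si1-H6 has to form and S6-H6 has to break, and those are the two bonds that change in the drawing. The step drawn here, read from left to right, is a shift of a hydrogen from sulfur to silicon in the Lewis adduct of a silylene with a single thiol molecule, the second half of the insertion into the S-H bond, computed in the gas phase.

Now read the groups around those atoms. On the left, S6 is bonded to three partners: Si1, H6 and a carbon that bears two methyl groups and a fluorophenyl ring. S6 has a formal plus charge. Si1 has a formal minus charge and two hydrogens of its own. On the right, Si1 holds three hydrogens, S6 is bonded to Si1 and that same carbon, and neither atom has a formal charge. The carbon and its groups stay as drawn, so H6 is the atom that moves, between two atoms that are bonded to each other.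

That leaves you some questions to put. How long are the two bonds to H6 at the saddle point? How far has each one come? Where does the saddle point lie between the two ends? Does charge move between Si1 and S6? And how high is the barrier?

Take the bond that breaks. The path begins with S6-H6 at 1.36 Å at the reactant end of the path, and the saddle point has S6-H6 at 1.63 Å at the transition state. For the bond that forms, the calculation has Si1-H6 at 1.64 Å and then Si1-H6 at 1.49 Å at the product end of the path.

To judge progress, we need a measure: by bond order is meant the Wiberg bond order in the IAO basis, by charge the IAO charge, at B3LYP-D3(BJ)/def2-SVP. The optimised structure carries Si1-H6 with a bond order of 0.55 at the transition state, S6-H6 with a bond order of 0.42 and Si1-S6 with a bond order of 0.77. Si1-H6 stands at 60% of its change in bond order, and S6-H6 stands at 59% of its change in bond order. Si1-H6 and S6-H6 are about equally far along at the transition state. The transition state is central, and along the path the bonds change in one stage.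

Now compare the charges on the two heavy atoms. The calculation has Si1 with a charge of -0.08 e at the reactant end of the path and S6 with a charge of 0.18 e. Then come Si1 with a charge of 0.18 e at the transition state and S6 with a charge of -0.07 e.

Only the energies remain. The level is ωB97M-V/def2-TZVP//B3LYP-D3(BJ)/def2-SVP in the gas phase, the energies are given in electronic energy and a barrier is counted from the reactant at its lowest located minimum, unless something else is named. For the climb to the saddle point, the calculation gives a barrier of 20.8 kcal/mol above the reactant at its lowest located minimum, in electronic energy at ωB97M-V/def2-TZVP//B3LYP-D3(BJ)/def2-SVP in the gas phase. Where does the step end? It ends with a -44.9 kcal/mol reaction energy between the reactant and the product, each at its lowest located minimum, in electronic energy at ωB97M-V/def2-TZVP//B3LYP-D3(BJ)/def2-SVP in the gas phase.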